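The reaction as drawn, `C[C:7]#[N+:5][C-:9](Cl)[CH:4]=[CH2:6]>>C[C:7]1=[N:5][C:9](Cl)=[CH:4][CH2:6]1`, places a methyl group on C7 and both a chlorine atom and a vinyl group, made up of C4 and C6, on C9. The step drawn here, read from left to right, is a 1,5-electrocyclisation of a C-vinyl nitrile ylide.

The reactant is an open chain of five heavy atoms, running C7, N5, C9, C4, C6, with the methyl group and the chlorine atom as its only branches. At one end stands C7, which bears the methyl group and is joined to N5 by a triple bond. N5 carries the formal positive charge and has no substituent beyond its two carbon neighbours. C9 carries the formal negative charge; it is bonded to N5, to the chlorine atom and to C4, and it bears no hydrogen. C4 bears one hydrogen and is doubly bonded to C6, the methylene end of the chain, which bears two hydrogens. The two ends of the chain, C7 and C6, share no bond in the reactant.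

One bond forms, C7-C6, and no bond breaks. C4-C6 drops to a single bond, and C9-C4 rises to a double bond. C9-N5 is drawn as a single bond on both sides. No hydrogen changes its carbon, and the methyl group and the chlorine atom remain where they stand.

The new bond closes a five-membered ring with N5 as its one nitrogen atom. The product is drawn without formal charges: N5 now has a double bond to the methyl-bearing ring carbon, C9 has its double bond to C4, and C6 is a ring methylene group.

Electronic energies in the gas phase, barriers from the reactant at its lowest located minimum; both levels on geometries from B3LYP-D3(BJ)/def2-SVP. From M06-2X/def2-TZVP to ωB97M-V/def2-TZVP this step's barrier goes from 12.9 kcal/mol to 9.9 kcal/mol: by -3.0 kcal/mol. Eight of ten of the 66 steps of its class computed alike show a move between -3.2 kcal/mol and -2.6 kcal/mol, with a median of -2.8 kcal/mol: this step lies inside that span. In eight of ten or more of these steps the class's median, added to the barrier at M06-2X/def2-TZVP, gave the barrier at ωB97M-V/def2-TZVP to within 0.4 kcal/mol: on a next step of the class computed alike allow for that much. This step's own sum, 10.1 kcal/mol, misses its barrier at ωB97M-V/def2-TZVP by 0.2 kcal/mol: within the allowance; without the median added the miss is 3.0 kcal/mol; this step is one of the 66 steps counted.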